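`[N-:9]=[N+:2]=[O:4].CC(=O)OC[C:3]1=[CH:8]CCCC1`

Five atoms make the ring I have to watch: O4, N2, N9, C3 and C8. I write the step down as drawn: `[N-:9]=[N+:2]=[O:4].CC(=O)OC[C:3]1=[CH:8]CCCC1>>CC(=O)OC[C@:3]12CCCC[C@H:8]1[O:4][N:2]=[N:9]2`

The step drawn here, read from left to right, is a 1,3-dipolar cycloaddition of nitrous oxide to an alkene.

I am going to talk about bonds, so I fix the words for them. Charges are IAO charges and bond orders are Wiberg bond orders in the IAO basis.

Now the structures, one at a time. The nitrous oxide `[N-:9]=[N+:2]=[O:4]` is a chain of three atoms. N9 stands at one end, N2 in the middle, O4 at the other end. N9 carries the formal minus charge and N2 the formal plus charge. O4 carries no formal charge.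

The alkene `CC(=O)OC[C:3]1=[CH:8]CCCC1` holds a six-membered carbon ring. Its one double bond joins C3 and C8. C3 bears a methylene that holds the ester group. C8 bears a hydrogen.

The product `CC(=O)OC[C@:3]12CCCC[C@H:8]1[O:4][N:2]=[N:9]2` carries a five-membered ring fused to the six-membered carbon ring. The two rings share C3 and C8. I read off the new links. O4 bonds to C8, the carbon with the hydrogen. N9 bonds to C3, the carbon with the side chain. So two bonds form, O4-C8 and N9-C3. In the same step C8-C3 drops to a single bond. O4-N2 drops to a single bond too. No atom of the new ring carries a formal charge as drawn.

Good. That is the whole drawing. Now I need energies, and I fix the terms for them. Unless something else is named, an energy here is an electronic energy at B3LYP-D3(BJ)/def2-SVP in the gas phase and a barrier is counted from the complex of the two partners.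

I go along the path now. I look at O4-C8 and N9-C3. Once 3% of the stretch of the path in which the bonds change lies behind, the electronic energy at B3LYP-D3(BJ)/def2-SVP in the gas phase has come to 15.6 kcal/mol above the complex of the two partners; O4-C8 measures 2.45 Å (bond order 0.05), N9-C3 measures 2.43 Å (0.06).

I move on to the top of the climb. Where does the transition state lie? The transition state lies at 45% of the stretch of the path in which the bonds change.

How far have the two forming bonds come there? The two forming bonds have made 41% of their change in bond order at the transition state, on average: by that measure (under 40% early, over 60% late) it is central; where it lies on the way, in per cent of the stretch, is another measure.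

How high is the climb? The calculation gives a barrier of 27.7 kcal/mol at B3LYP-D3(BJ)/def2-SVP in the gas phase, in electronic energy, above the complex of the two partners. Beside that figure I put a barrier of 32.2 kcal/mol at ωB97M-V/def2-TZVP//B3LYP-D3(BJ)/def2-SVP in the gas phase, in electronic energy, above the complex of the two partners.

I note the overall form of the profile. The path has a single stage.

I return to O4-C8 and N9-C3 once more. Once 98% of the stretch of the path in which the bonds change lies behind, the electronic energy at B3LYP-D3(BJ)/def2-SVP in the gas phase has come to 4.1 kcal/mol above the complex of the two partners; O4-C8 measures 1.58 Å (bond order 0.83), N9-C3 measures 1.55 Å (0.90).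

From the point at 98% of that stretch the energy has 6.6 kcal/mol yet to fall to the minimum at the product end of the path. For the step as a whole I write down a reaction energy of -2.5 kcal/mol at B3LYP-D3(BJ)/def2-SVP in the gas phase, in electronic energy, between the minima at the two ends of the path.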